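I look at what is drawn before anything else. Here are the two molecules: `COC[N:1]=[N+:7]=[N-:6]` and `CC[CH:2]=[C:5](C)C`. The azide has three nitrogens in a row. N1 carries the methoxymethyl chain. N7 is the middle nitrogen, with its formal plus charge. N6 is the terminal nitrogen, with its formal minus charge and no substituent. Now the alkene. C2 carries one hydrogen and the ethyl group. C5 carries two methyl groups and no hydrogen. The double bond joins C2 to C5.

The two ends of the azide, N1 and N6, can each reach a carbon of that double bond. I see two ways to pair them, and I write both down. One pairing is the path called methyl-bearing carbon at terminal nitrogen: `COC[N:1]=[N+:7]=[N-:6].CC[CH:2]=[C:5](C)C>>CC[C@H:2]1[N:1](COC)[N:7]=[N:6][C:5]1(C)C`. Here N1-C2 forms and N6-C5 forms. The product is `CC[C@H]1N(COC)N=NC1(C)C`. The other pairing is the path called methyl-bearing carbon at substituted nitrogen: `COC[N:1]=[N+:7]=[N-:6].CC[CH:2]=[C:5](C)C>>CC[C@H:2]1[N:6]=[N:7][N:1](COC)[C:5]1(C)C`. Here N1-C5 forms and N6-C2 forms. The product is `CC[C@H:2]1[N:6]=[N:7][N:1](COC)[C:5]1(C)C`. Each product is a ring of five atoms: three nitrogens and two carbons. On both paths two bonds form, and C2-C5 drops to a single bond. N1-N7 drops to a single bond too.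

What would one expect from the structures alone? The forecaster mistook N1 for the electrophilic end of the azide, though the substituted nitrogen is the nucleophilic end. It likewise mistook N6 for the nucleophilic end, though the terminal nitrogen is the electrophilic one. The forecaster thought that a positive charge on C5 would be stabilised by its two methyl groups. It reasoned that C2 would then act as the nucleophilic carbon. The forecaster expected that N1 would pair with C2 and N6 with C5. It expected that the chain on N1 would be pushed against the two methyl groups in the rival pairing. The forecaster expected that the path with the methyl-bearing carbon at terminal nitrogen would have the lower barrier.

Now the energies. Energies are given in electronic energy at ωB97M-V/def2-TZVP//B3LYP-D3(BJ)/def2-SVP in the gas phase and a barrier is counted from the separated molecules, unless something else is named. The blind forecast that the methyl-bearing carbon at terminal nitrogen path would have the lower barrier does not hold: the barrier in electronic energy above the separated molecules at ωB97M-V/def2-TZVP//B3LYP-D3(BJ)/def2-SVP in the gas phase on the methyl-bearing carbon at substituted nitrogen path, 20.5 kcal/mol, and that on the methyl-bearing carbon at terminal nitrogen path, 20.8 kcal/mol, are about the same.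

The gap between the two is my next question. The barrier in electronic energy above the separated molecules at ωB97M-V/def2-TZVP//B3LYP-D3(BJ)/def2-SVP in the gas phase of the methyl-bearing carbon at terminal nitrogen path and that of the methyl-bearing carbon at substituted nitrogen path lie 0.3 kcal/mol apart, which counts as about the same. The methyl-bearing carbon at substituted nitrogen path and the methyl-bearing carbon at terminal nitrogen path lie too close to name a winner.

I turn to the transition states themselves. Each one has the reacting atoms in a ring of five atoms. I want to know how far each forming bond has come. Bond orders are Wiberg bond orders in the IAO basis, at B3LYP-D3(BJ)/def2-SVP. I start with the path with the methyl-bearing carbon at terminal nitrogen. In the calculation, N1-C2 has made 32% of its change in bond order at the transition state of the methyl-bearing carbon at terminal nitrogen path, and N6-C5 has made 36% of its change in bond order. I note those two figures and move on. I go over to the path with the methyl-bearing carbon at substituted nitrogen. There, N1-C5 has made 28% of its change in bond order at the transition state of the methyl-bearing carbon at substituted nitrogen path, and N6-C2 has made 36% of its change in bond order. I now set the two pairs side by side. The mean share of their change in bond order that the two forming bonds have made at the transition state of the methyl-bearing carbon at substituted nitrogen path, 32%, and that at the transition state of the methyl-bearing carbon at terminal nitrogen path, 34%, are about the same.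

How evenly do the two new bonds grow on each path? The synchronicity at the transition state of the methyl-bearing carbon at terminal nitrogen path, 0.94, is larger than that at the transition state of the methyl-bearing carbon at substituted nitrogen path, 0.87. Where do the two saddle points sit along their paths? The transition state is early in both paths.

I go on to the other end of each path, the two rings. The products are isomers: the same atoms, with the chain-bearing nitrogen joined to a different carbon. The reaction energy in electronic energy between the separate, relaxed molecules of the two sides at ωB97M-V/def2-TZVP//B3LYP-D3(BJ)/def2-SVP in the gas phase on the methyl-bearing carbon at substituted nitrogen path, -34.2 kcal/mol, and that on the methyl-bearing carbon at terminal nitrogen path, -34.3 kcal/mol, are about the same. One more pair of barriers remains for me to read. The barrier in electronic energy above the separated molecules at B3LYP-D3(BJ)/def2-SVP in the gas phase on the methyl-bearing carbon at substituted nitrogen path, 13.3 kcal/mol, is lower than that on the methyl-bearing carbon at terminal nitrogen path, 14.5 kcal/mol.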